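`C[Si](C)(C)O[C:5]1=[CH:6][C@@H:7](C)[S:9](=O)(=O)[CH2:3]1>>C[Si](C)(C)O[C:5](/[CH:6]=[CH:7]/C)=[CH2:3].O=[S:9]=O`

`C[C@@H:7]1[CH:6]=[C:5](Br)[CH2:3][S:9]1(=O)=O>>C/[CH:7]=[CH:6]/[C:5](Br)=[CH2:3].O=[S:9]=O`

Each of the two reactions drawn here, read from left to right, is a cheletropic loss of sulfur dioxide from a 3-sulfolene to a diene.

The trimethylsiloxy member carries a trimethylsiloxy group on C5, and the bromo member carries a bromine atom on that same carbon; nothing else differs between the two structures. Each reactant is a five-membered ring made up of S9, C3, C5, C6 and C7. S9 bears two oxygen atoms, C3 is a methylene carbon, C5 and C6 share the ring's double bond, and C7 is a stereocentre bearing a methyl group and one hydrogen. The bond changes are the same in both members. C7-S9 and C3-S9 break in the same step, and S9 leaves the ring with its two oxygen atoms. No bond forms between atoms that start out unbonded. Within the carbon chain, C7-C6 rises to a double bond, C5-C3 rises to a double bond, and C6-C5 drops to a single bond. C5 has no bond to S9, and the varied group stands on C5, directly next to C3, which loses its bond to S9. The bond from C5 to the varied group stays intact. The products are sulfur dioxide and an open-chain diene, with the varied group on C5, a terminal methylene at C3, and the methyl group on C7 of a trans C7-C6 double bond.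

Either member's barrier starts from the reactant at its lowest located minimum; all barriers here are electronic energies in the gas phase; the geometries come from B3LYP-D3(BJ)/def2-SVP for both levels; at 1.0 kcal/mol or less a gap counts as too close to call. The trimethylsiloxy member's barrier stands at 15.4 kcal/mol and the bromo member's at 18.7 kcal/mol at B3LYP/def2-SVP: the two lie 3.3 kcal/mol apart, and the trimethylsiloxy member has the lower barrier. At B3LYP-D3(BJ)/def2-SVP the barrier is 15.1 kcal/mol for the trimethylsiloxy member and 19.4 kcal/mol for the bromo member; the trimethylsiloxy member's is the lower by 4.3 kcal/mol. The barriers move by -0.3 kcal/mol for the trimethylsiloxy member and by +0.7 kcal/mol for the bromo member between B3LYP/def2-SVP and B3LYP-D3(BJ)/def2-SVP; the gap between the two, counted as the bromo member's barrier less the trimethylsiloxy member's, changes from +3.3 kcal/mol to +4.3 kcal/mol, by 1.0 kcal/mol. With 438 pairs of 294 reactions of this class counted, the same change of level moves a barrier by 0.6 kcal/mol in the median and a pair's gap by 0.5 kcal/mol, sizes without sign; eight of ten gaps move by 1.1 kcal/mol or less; the order that is called at B3LYP/def2-SVP, in 287 pairs, stands at B3LYP-D3(BJ)/def2-SVP in 233, is turned round in none and is too close to call in 54; the count takes in this pair too. As for a further pair of this class, the gap at B3LYP/def2-SVP stands for the gap at B3LYP-D3(BJ)/def2-SVP, give or take 1.1 kcal/mol in eight cases of ten; the barriers themselves move somewhat further: 0.6 kcal/mol in the median against 0.5 kcal/mol, less than twice as far; these numbers leave aside how near either level comes to the truth. This pair's own move of the gap, 1.0 kcal/mol, lies within the 1.1 kcal/mol that covers eight cases of ten; the order of the two holds, with the trimethylsiloxy member the lower at B3LYP/def2-SVP as at B3LYP-D3(BJ)/def2-SVP.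

How often such an estimate holds was counted on some computed cases of the class; for further cases it may hold less often.

The barriers are better taken from ωB97M-V/def2-TZVP, which on the same geometries gives 29.4 kcal/mol for the trimethylsiloxy member and 32.6 kcal/mol for the bromo member.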